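`CS[C:4]1=[CH:1][C@H:8]2[C:2](Cl)=[CH:11][C@@H:5]1[C:6](=O)[O:9]2>>O=[C:6]=[O:9].CS[c:4]1[cH:5][cH:11][c:2](Cl)[cH:8][cH:1]1`

`O=[C:6]1[C@H:5]2[CH:11]=[C:2](Cl)[C@@H:8]([O:9]1)[CH:1]=[C:4]2c1cccs1>>O=[C:6]=[O:9].Cl[c:2]1[cH:11][cH:5][c:4](-c2cccs2)[cH:1][cH:8]1`

One class holds both reactions shown: taken from left to right as drawn, either one is a retro-Diels-Alder loss of carbon dioxide from the bicyclic adduct of a 2-pyrone and an alkyne.

The single change between the two structures is the group on C4: the methylthio member carries a methylthio group there, bonded through its sulfur, and the 2-thienyl member carries a 2-thienyl ring, bonded through the ring carbon next to that ring's sulfur. The left-hand side of each reaction is one bicyclic lactone. C5 and C8 are its bridgeheads, linked through three bridges: the double bond C4-C1, the double bond C11-C2 with chlorine on C2, and the lactone link C6-O9 with the carbonyl on C6. The right-hand side of each reaction is two molecules: carbon dioxide, built from C6, O9 and the carbonyl oxygen, and a benzene ring built from C1, C2, C4, C5, C8 and C11. The bonds C5-C6 and C8-O9 are gone on the right-hand side, and no new pair of atoms is joined there. C6-O9 rises to a double bond. C5-C4, C5-C11, C8-C1 and C2-C8 gain double-bond character as bonds of the benzene ring, and C4-C1 and C11-C2, drawn double on the left-hand side, are bonds of that ring on the right-hand side. On the left-hand side of both members the changed group sits on C4, an end of C4-C1 and C5-C4, next to C5, which loses C6, and two bonds from C8, which loses O9. On the right-hand side it sits on the benzene ring at C4, opposite C2, the carbon with the chlorine.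

In the solvent model no structure is relaxed again: reactants and products stand as optimised in the gas phase; one definition serves both members: right-hand side less left-hand side, taken between the separate, relaxed molecules of the two sides; the level B3LYP-D3(BJ)/def2-SVP and electronic energy are common to the four reaction energies; lower means further towards the negative; at 1.0 kcal/mol or less apart, two reaction energies are too close to call.

Taken in the gas phase, the reaction energy is -47.9 kcal/mol in the methylthio member's case and -47.0 kcal/mol in the 2-thienyl member's; with a difference of 0.9 kcal/mol no lower member is named.

In a conductor-like polarizable continuum model of acetonitrile the methylthio member shows a reaction energy of -45.3 kcal/mol, the 2-thienyl member one of -44.2 kcal/mol: a difference of 1.1 kcal/mol, and the methylthio member lies lower.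

Run the 2-thienyl member's reaction forwards and the methylthio member's backwards, on paper: the energy of that exchange is the 2-thienyl member's reaction energy less the methylthio member's.

Putting the conductor-like model of acetonitrile in place of the gas phase shifts the methylthio member's reaction energy by +2.6 kcal/mol and the 2-thienyl member's by +2.8 kcal/mol; the difference between the two changes by 0.2 kcal/mol, from +0.9 kcal/mol to +1.1 kcal/mol.

From 245 reactions of this class 326 pairs were formed and counted: the median shift of a reaction energy is 3.1 kcal/mol in size, the median change of a difference 0.3 kcal/mol; eight in ten differences change by 0.5 kcal/mol or less; a lower member can be named in the gas phase in 247 pairs: in the conductor-like model of acetonitrile the same member is lower in 234, the other in none, and the call is too close in 13; this pair is one of the pairs counted for the class.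

In the case of one more pair from this class, the difference in the conductor-like model of acetonitrile can be put equal to the one in the gas phase, a rule that is off by 0.5 kcal/mol or less eight times out of ten; of the 247 ranked pairs the ranking survives in 234; single reaction energies are shifted at least twice as much, 3.1 kcal/mol against 0.3 kcal/mol in the median; the accuracy of the continuum model is not what these counts test.

Held against that rule, this pair's difference changes by 0.2 kcal/mol, within the rule's 0.5 kcal/mol; the call is too close in the gas phase; in the conductor-like model of acetonitrile the lower reaction energy belongs to the methylthio member.

How often such an estimate holds was counted on some computed cases of the class; for further cases it may hold less often.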